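The first thought on seeing the two structures would be to ask which end of one molecule should meet which end of the other. The step as drawn is `C1CC1[N+:9](=[CH2:3])[O-:6].C1C[CH:4]=[CH:1]O1>>C1C[C@@H:4]2[O:6][N:9](C3CC3)[CH2:3][C@@H:1]2O1`. The step drawn here, read from left to right, is a 1,3-dipolar cycloaddition of a nitrone to an alkene. Partner A is `[CH2:3]=[N+:9]([O-:6])C1CC1`, which bears C3, O6 and N9, and partner B is `[CH:4]1=[CH:1]OCC1`, which bears C1 and C4.

Reading the drawing, C3, N9 and O6 make a chain of three atoms in partner A. C3 is a methylene end with a double bond to N9. N9 carries the positive formal charge and O6 carries the negative one. A cyclopropyl ring also sits on N9, and the drawing leaves that ring untouched. Partner B is a five-membered ring with one oxygen in it and two methylene groups, and its carbon-carbon double bond runs between C1 and C4. C1 is bonded directly to the ring oxygen, while C4 is bonded to one of the methylene groups. Two bonds form, C3-C1 and O6-C4. The product therefore holds a new five-membered ring made of C1, C4, O6, N9 and C3, and this ring shares C1-C4 with the old ring. C3-N9 drops to a single bond, and C1-C4 drops to a single bond. The path taken here is the endo one.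

From the structures alone, the forecaster reasoned that partner B would be nucleophilic at C4 and would accept electrons at C1. It reasoned that C3 should be the electrophilic end of partner A and that O6 should be the nucleophilic end. The forecaster concluded that the drawn pairing would be electronically mismatched, since O6 would be a nucleophilic end meeting a nucleophilic carbon. It expected a somewhat higher barrier on that account than a well-paired addition would need. It reasoned that C3 meeting C1 would carry the bonding, so it expected C3-C1 to be the shorter of the two new contacts at the transition state and O6-C4 the longer. The forecaster assumed that the step would be neither strongly exothermic nor strongly biased, and it pictured a central transition state.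

Start with the two new contacts in the optimised saddle point. The structure has C3-C1 at 2.13 Å at the transition state. The forecast of 2.15 Å for C3-C1 was 0.02 Å too long, which counts as a hit. The finished ring then has C3-C1 at 1.53 Å at the product end of the path. On the oxygen end, the saddle point shows O6-C4 at 2.16 Å at the transition state. The forecast of 2.35 Å for O6-C4 was 0.19 Å too long. For comparison, the finished ring carries O6-C4 at 1.43 Å at the product end of the path.

How high is the climb to that structure? Unless something else is named, barriers are counted from the complex of the two partners and given in electronic energy with zero-point energy, in the gas phase, at ωB97M-V/def2-TZVP//B3LYP-D3(BJ)/def2-SVP. The calculation arrives at a 22.0 kcal/mol barrier at ωB97M-V/def2-TZVP//B3LYP-D3(BJ)/def2-SVP in the gas phase, in electronic energy with zero-point energy, above the complex of the two partners. The blind forecast of 15.5 kcal/mol for the barrier in electronic energy with zero-point energy above the complex of the two partners at ωB97M-V/def2-TZVP//B3LYP-D3(BJ)/def2-SVP in the gas phase was 6.5 kcal/mol too low. The path runs in one stage. Over the whole step, the computed balance is a -26.0 kcal/mol reaction energy at ωB97M-V/def2-TZVP//B3LYP-D3(BJ)/def2-SVP in the gas phase, in electronic energy with zero-point energy, between the minima at the two ends of the path. At this level and between these minima, the step is more exothermic than the forecaster assumed.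

The frontier orbitals of the two molecules are the next thing to read. Partner A has the HOMO of partner A at -6.1 eV at B3LYP-D3(BJ)/def2-SVP and the LUMO of partner A at -0.8 eV at B3LYP-D3(BJ)/def2-SVP. Partner B has the HOMO of partner B at -5.8 eV at B3LYP-D3(BJ)/def2-SVP and the LUMO of partner B at 0.8 eV at B3LYP-D3(BJ)/def2-SVP. Crossing from one molecule to the other, the gap from the HOMO of partner A to the LUMO of partner B at B3LYP-D3(BJ)/def2-SVP, 6.9 eV, is larger than the gap from the HOMO of partner B to the LUMO of partner A at B3LYP-D3(BJ)/def2-SVP, 5.0 eV.

Last comes the look of the saddle point as a whole. The bond orders are of Wiberg's kind, in the IAO basis and the charges are IAO charges, at B3LYP-D3(BJ)/def2-SVP. The two new bonds stand at a C3-C1 bond order of 0.41 at the transition state and an O6-C4 bond order of 0.33. The bonds of the starting molecules carry a C3-N9 bond order of 1.32, a C1-C4 bond order of 1.44 and an N9-O6 bond order of 1.21. Between the two molecules, partner A has taken up 0.05 e of charge at the transition state, and partner B has given up 0.05 e of charge at the transition state. Bond by bond, C3-C1 has made 42% of its change in bond order at the transition state, and O6-C4 has made 34% of its change in bond order. The two forming bonds have made 38% of their change in bond order on average. The blind forecast that the transition state would be central does not hold: the saddle point is early.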